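`[H]/[N:4]=[C:8](/N)N(C)C[CH:6]([NH2:5])[CH3:7]`

The ring of atoms in which the bonds change has six members at the saddle point, N4, C8, C7, C6, N5 and H5, and the reaction as drawn is `[H]/[N:4]=[C:8](/N)N(C)C[CH:6]([NH2:5])[CH3:7]>>[H]/[N:5]=[CH:6]/CN(C)[C:8](N)([NH2:4])[CH3:7]`. The steps of one class all share one pattern of changing bonds between the same elements; in this step a carbon-carbon bond forms, a hydrogen-nitrogen bond forms, a carbon-carbon bond breaks, a hydrogen-nitrogen bond breaks, a carbon-nitrogen single bond becomes a double bond and a carbon-nitrogen double bond becomes a single bond; the members are steps that start from one molecule, taken from two public data sets and computed anew. For the class it counts which bonds change and which of them share an atom, nothing else in the molecule; no member has more than 10 non-hydrogen atoms. The reactant is one open-chain molecule, a substituted guanidine. C8 is the carbon of the guanidine unit, with a double bond to N4, a single bond to an amino group and a single bond to a tertiary nitrogen. N4 bears one hydrogen. The tertiary nitrogen bears a methyl group and a methylene group, and that methylene group is bonded to C6. C6 is a carbon with one hydrogen, the methyl carbon C7 and the amino nitrogen N5, and H5 is one of the two hydrogens on N5. In the step C6-C7 breaks and C7-C8 forms, taking the methyl group from C6 to C8. N5-H5 breaks and N4-H5 forms, taking H5 from N5 to N4. C6-N5 rises to a double bond and C8-N4 drops to a single bond. The product is open-chain as well. C8 now bears four single bonds, to the methyl carbon C7, to two amino nitrogens, one of them N4, and to the tertiary nitrogen; C6 bears one hydrogen, and N5 is an imine nitrogen with one hydrogen. B3LYP-D3(BJ)/def2-SVP for energies, geometries and harmonic frequencies alike, an ideal gas at 298.15 K and 1 atm; in this class one molecule passes through the saddle point, and barriers count from the minimum at the reactant end of the path. To reach a free energy of activation the electronic barrier is corrected for zero-point energy, for thermal enthalpy and, through minus the temperature times its change, for entropy. This step's barrier goes from 80.1 kcal/mol in electronic energy to 78.3 kcal/mol in free energy: by -1.8 kcal/mol. Among 39 steps of this class the correction runs from -4.5 kcal/mol to -2.0 kcal/mol in four cases of five, with -3.1 kcal/mol as its median; the step told here lies over that range. An estimate for a further step of the class: its electronic barrier with 3.1 kcal/mol taken off, give or take 1.4 kcal/mol; at least four counted steps in five bear that out. Checked on this step itself: 77.0 kcal/mol from the rule, 78.3 kcal/mol from the calculation, a distance of 1.3 kcal/mol, inside the margin; the margin is the greater distance from the median to an end of the range, so a step past the end nearer the median may still fall inside it.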